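Bonds to make and break in `CO[C:3](=[CH2:2])[N-:4][N+:6]#[C:7]c1ccc(C)cc1>>CO[C:3]1=[N:4][N:6]=[C:7](c2ccc(C)cc2)[CH2:2]1`: C7-C2 forms, and that is the bond that closes the ring. Reading the chain along the drawing: C2 is the methylene end, C3 carries the methoxy group and is bonded to N4, N4 is bonded to N6, N6 to C7, and C7 carries the tolyl ring. So the chain runs C2, C3, N4, N6, C7, and its two ends are the atoms that meet. The ring in the product has five atoms. Around that ring, the drawn bonds shift as well: C3-C2 drops to a single bond, N4-C3 rises to a double bond, and C7-N6 goes from triple as drawn on the left to double as drawn on the right. The minus charge on N4 and the plus charge on N6 are gone in the product, which is drawn neutral. The step drawn here, read from left to right, is a 1,5-electrocyclisation of an N-vinyl nitrile imine.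

The saddle point and the minima on both sides were optimised at B3LYP-D3(BJ)/def2-SVP, and every other level in these notes is a single point on those geometries. Questions to keep open: how high is the saddle point for closing C7-C2, how much does that number differ between levels, and which way does each shift go? Energies are given in electronic energy at B3LYP-D3(BJ)/def2-SVP in the gas phase and a barrier is counted from the reactant at its lowest located minimum, unless something else is named.

Shifts go down on the page before the barriers. Keeping the functional and changing the basis set comes first: from B3LYP-D3(BJ)/def2-SVP to B3LYP-D3(BJ)/def2-TZVP//B3LYP-D3(BJ)/def2-SVP the barrier, counted from the reactant at its lowest located minimum, moves by 0.8 kcal/mol: the two values count as about the same; both barriers are in electronic energy in the gas phase. Changing the functional and keeping the basis set comes next: from B3LYP-D3(BJ)/def2-SVP to ωB97X-D/def2-SVP//B3LYP-D3(BJ)/def2-SVP the barrier, counted from the reactant at its lowest located minimum, moves by 0.2 kcal/mol: the two values count as about the same; both barriers are in electronic energy in the gas phase. Changing both comes last: from B3LYP-D3(BJ)/def2-SVP to ωB97X-D/6-311+G(d,p)//B3LYP-D3(BJ)/def2-SVP the barrier, counted from the reactant at its lowest located minimum, falls by 1.9 kcal/mol; both barriers are in electronic energy in the gas phase.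

Now the barriers themselves, in the same order, with the geometry's own level at the head. The ring closure has a barrier of 14.9 kcal/mol at B3LYP-D3(BJ)/def2-SVP in the gas phase, in electronic energy, above the reactant at its lowest located minimum. Second on my list comes a barrier of 14.1 kcal/mol at B3LYP-D3(BJ)/def2-TZVP//B3LYP-D3(BJ)/def2-SVP in the gas phase, in electronic energy, above the reactant at its lowest located minimum. Third comes a barrier of 14.7 kcal/mol at ωB97X-D/def2-SVP//B3LYP-D3(BJ)/def2-SVP in the gas phase, in electronic energy, above the reactant at its lowest located minimum. The list closes with a barrier of 13.0 kcal/mol at ωB97X-D/6-311+G(d,p)//B3LYP-D3(BJ)/def2-SVP in the gas phase, in electronic energy, above the reactant at its lowest located minimum.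

Now the two ends of the path, the open chain and the closed ring, in the same order of levels. The calculation puts the ring closure at a -43.8 kcal/mol reaction energy at B3LYP-D3(BJ)/def2-SVP in the gas phase, in electronic energy, between the reactant and the product, each at its lowest located minimum. Second comes a -43.9 kcal/mol reaction energy at B3LYP-D3(BJ)/def2-TZVP//B3LYP-D3(BJ)/def2-SVP in the gas phase, in electronic energy, between the reactant and the product, each at its lowest located minimum. Third comes a -52.1 kcal/mol reaction energy at ωB97X-D/def2-SVP//B3LYP-D3(BJ)/def2-SVP in the gas phase, in electronic energy, between the reactant and the product, each at its lowest located minimum. Last on the list stands a -53.5 kcal/mol reaction energy at ωB97X-D/6-311+G(d,p)//B3LYP-D3(BJ)/def2-SVP in the gas phase, in electronic energy, between the reactant and the product, each at its lowest located minimum.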